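What could the forecaster see? It had the structures, the bonds that change, the level and the medium. What could it not see? Any number from the calculation. So the first thing to establish is what the structures alone can say. The step is `Cc1cc(-c2ccco2)c[n:7][c:1]1[N:2]=[N+:9]=[N-:3]>>Cc1cc(-c2ccco2)c[n:7]2[c:1]1[n:2][n:9][n:3]2`.

The step drawn here, read from left to right, is an azide-tetrazole ring closure.

On the left an azide group sits on C1, and C1 is bonded to the ring nitrogen N7. A methyl group stands on the ring carbon next to C1, and a furyl group stands on the ring carbon one atom removed from N7. The drawing has one new bond, N7-N3, and nothing is drawn as broken. The product has a five-membered ring of four nitrogens and one carbon, fused to the six-membered ring.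

What might that cost? The forecaster reasoned that the methyl group would push the azide toward N7. It argued that the furyl group would make N7 a better nucleophile and so ease the closure, a premise that is probably mistaken, since the group is meta to N7 and cannot donate to it by resonance. The azide would have to bend, and two nitrogens with lone pairs should repel each other as they meet. The forecaster thought that a closure within one molecule should cost little in entropy. It also expected the new ring to release energy. The forecaster concluded that the barrier would be a balance of these costs and gains. The forecaster pictured a saddle point with the azide already bent and the new ring still unfinished. It expected that saddle point to lie centrally between reactant and product, and it guessed a length for the forming bond there.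

Each of those claims needs a number, and the height of the climb comes first. Unless the sentence names something else, read every energy as free energy (harmonic, 1 M) at ωB97M-V/def2-TZVP on geometries from B3LYP-D3(BJ)/def2-SVP in the gas phase and every barrier as measured from the minimum at the reactant end of the path. The calculation gives a barrier of 19.8 kcal/mol in free energy (harmonic, 1 M) above the minimum at the reactant end of the path at ωB97M-V/def2-TZVP//B3LYP-D3(BJ)/def2-SVP in the gas phase.

The blind forecast of 22.0 kcal/mol for the barrier in free energy (harmonic, 1 M) above the minimum at the reactant end of the path at ωB97M-V/def2-TZVP//B3LYP-D3(BJ)/def2-SVP in the gas phase lies 2.2 kcal/mol over the calculated value.

What lies between the two ends: a single saddle point, or an intermediate as well? The path runs in one stage. And how does the closure end? It ends with a reaction energy that comes to -3.8 kcal/mol in free energy (harmonic, 1 M) between the minima at the two ends of the path at ωB97M-V/def2-TZVP//B3LYP-D3(BJ)/def2-SVP in the gas phase.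

The next thing to pin down is the geometry of the forming bond. The optimised structures have an N7-N3 distance of 1.35 Å at the product end of the path and an N7-N3 distance of 2.00 Å at the transition state.

The forecast of 1.95 Å for N7-N3 is 0.05 Å shorter than the calculated value and counts as a hit.

A distance alone leaves the electrons unaccounted for, so two further quantities are needed. By bond order is meant the Wiberg bond order in the IAO basis, by charge the IAO charge, at B3LYP-D3(BJ)/def2-SVP. What happens on the two nitrogens that meet? The calculation has -0.31 e on N7 at the reactant end of the path, and then -0.18 e on N7 at the transition state. The other partner carries -0.13 e on N3 at the reactant end of the path, and then -0.07 e on N3 at the transition state.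

And the bonds themselves? The saddle point has a bond order of 0.44 for N7-N3, a bond order of 1.18 for C1-N2 and a bond order of 2.10 for N9-N3. N7-N3 has made 36% of its change in bond order.

Where on the path, then, does the saddle point lie? The blind forecast that the transition state would be central does not hold: the saddle point is early.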